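To see which bonds have to be made and broken, start from the reaction as drawn: `CCOC(=O)/[CH:1]=[CH:2]/[CH:6]=[CH:3]\[CH:4]=[C:7]=O>>CCOC(=O)[C@@H:1]1[CH:2]=[CH:6][CH:3]=[CH:4][C:7]1=O`. On the left stands an open chain with a ketene at one end and an ethyl ester at the other. On the right stands a six-membered ring holding a ketone. Nothing enters and nothing leaves, so the product is an isomer of the reactant, and neither structure carries a formal charge. Walking along the chain, the atoms come in the sequence C1, C2, C6, C3, C4, C7; the labels do not run in numerical sequence, so read them off the structure. Exactly one new bond appears: C7-C1 forms, joining the carbonyl carbon of the ketene to the carbon that bears the ester group. No bond breaks outright, and everything else is a shift of double bonds along the chain. C2-C1 drops to a single bond. C6-C2 rises to a double bond. C3-C6 drops to a single bond. C4-C3 rises to a double bond. C7-C4 drops to a single bond. Count the carbon-carbon double bonds as a check: the chain has three, the ring has two, and the third has been traded for the new ring bond. The double bond between C6 and C3 is drawn cis, with C2 and C4 on the same side of it. The double bond between C1 and C2 is drawn trans, with the ester group and C6 on opposite sides. In the ring, C1 is the one carbon with four single bonds, carrying its hydrogen, the ester group, C2 and C7. C7 keeps its oxygen and becomes the ketone carbon, now bonded to C1 and C4. At the saddle point of this closure, the ester carbonyl group is s-cis to the reacting double bond between C1 and C2. How high is the pass from chain to ring?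

Energies are electronic, at B3LYP-D3(BJ)/def2-SVP; the barrier is counted from the minimum at the reactant end of the path; each number in a solvent rests on single points at the gas-phase geometries and is set against the gas phase; 0.5 kcal/mol or less counts as about the same. For this ring closure the calculation gives a barrier of 5.8 kcal/mol in the gas phase. In acetonitrile the conductor-like model leaves the barrier unchanged to the tenth of a kcal/mol and SMD raises it by 0.1 kcal/mol: both count as about the same as in the gas phase. In toluene the conductor-like model leaves the barrier unchanged to the tenth of a kcal/mol and SMD raises it by 0.1 kcal/mol: both count as about the same as in the gas phase. Acetonitrile and toluene leave the barrier about where the other does, 0.0 kcal/mol apart, both in the conductor-like model. By charge is meant the IAO charge. The labelled atoms are the carbons C1, C2, C6, C3, C4 and C7 of the drawn chain, and at them C7-C1 forms, C4-C3 and C6-C2 each rise to a double bond, and C7-C4, C3-C6 and C2-C1 each drop to a single bond. Signs aside, the labelled atoms bear about as much charge at the transition state as at the reactant end of the path. Of every 100 steps computed alike whose labelled atoms bear about as much charge, signs aside, at the transition state, acetonitrile in the conductor-like model lowers the barrier in 51, leaves it about the same in 33 and raises it in 16: this step is one of the 33 with about the same barrier; in SMD acetonitrile leaves this step's barrier about the same.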